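Which bonds have to be made and which broken in `N#C/[CH:3]=[CH:2]/[CH:9]=[CH2:8].c1coc([C:6](c2ccco2)=[S:1])c1>>N#C[C@H:3]1[CH:2]=[CH:9][CH2:8][S:1][C:6]1(c1ccco1)c1ccco1`?

Two bonds form, C3-C6 and C8-S1. Each of C3-C2, C9-C8 and C6-S1 drops to a single bond, and C2-C9 rises to a double bond. The step drawn here, read from left to right, is a hetero-Diels-Alder reaction of a diene with a thiocarbonyl compound.

Let us take the molecules one at a time. On the left stands `[CH2:8]=[CH:9]/[CH:2]=[CH:3]/C#N`, a chain of four carbons in the order C3, C2, C9, C8, with double bonds at both ends of the chain. C3 carries the cyano group and one hydrogen, C2 and C9 carry one hydrogen each, and C8 is a methylene end. Its partner is `[S:1]=[C:6](c1ccco1)c1ccco1`, a thioketone. Its carbon C6 is double-bonded to the sulfur S1 and carries two furan rings, each joined to C6 through the ring carbon next to the ring oxygen. S1 has no other neighbour.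

On the right stands a single molecule, `N#C[C@H:3]1[CH:2]=[CH:9][CH2:8][S:1][C:6]1(c1ccco1)c1ccco1`. Its new ring has six members, five carbons and one sulfur, and reads C3, C2, C9, C8, S1, C6 as you walk around it. S1 now lies between C8 and C6. C3, the carbon with the cyano group, is bonded directly to C6, the carbon with the two furan rings. C3 also keeps its hydrogen and is drawn as a stereocentre with one defined configuration. C6 has no hydrogen: its four neighbours are S1, C3 and the two furan rings. C8 has two hydrogens, and its neighbours are C9 and S1.

Each reaction energy is taken between the separate, relaxed molecules of the two sides; the geometries come from B3LYP-D3(BJ)/def2-SVP and stay the same at both levels; all energies are electronic energies in the gas phase. The reaction energy of this step is -8.0 kcal/mol at B3LYP/def2-SVP, -21.2 kcal/mol at B3LYP-D3(BJ)/def2-SVP: the reaction energy shifts by -13.2 kcal/mol. For this class (160 counted steps), the shift has its median at -11.5 kcal/mol; -14.2 kcal/mol to -7.9 kcal/mol holds eight of ten; this step, one of those counted, lies inside that span. Given a further step of the class, the estimate of the reaction energy at B3LYP-D3(BJ)/def2-SVP is the value at B3LYP/def2-SVP less 11.5 kcal/mol; 3.6 kcal/mol is the margin, that span's farthest reach from its median; that margin is on the change of level alone. Worked on this step, -8.0 kcal/mol less 11.5 kcal/mol makes -19.5 kcal/mol; at B3LYP-D3(BJ)/def2-SVP the calculation gives -21.2 kcal/mol, 1.7 kcal/mol away, inside the margin; the rule aside, 13.2 kcal/mol separates the value at B3LYP/def2-SVP from the value at B3LYP-D3(BJ)/def2-SVP. On the same geometries the more reliable ωB97M-V/def2-TZVP gives this step a reaction energy of -30.4 kcal/mol.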